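For the substrate and the chloroacetamide in `[C@H]1([C@@H]([N:3](C)C)CN1c1cc2n(cc(c(=O)c2cc1F)C(O)=O)C1CC1)C.C(NC)(=O)[CH2:7][Cl:6]>>OC(=O)c1c(=O)c2cc(F)c(cc2n(C2CC2)c1)N1C[C@@H]([C@H]1C)[N+:3]([CH2:7]C(NC)=O)(C)C.[Cl-:6]`, how large is the barrier, and how long are N3-C7 and C7-Cl6 at the saddle? The step is a displacement of halide from an alkyl halide by a tertiary amine. The forecaster saw the structures and the bonds that change, and it saw no number of the calculation.

The forecaster reasoned that two neutral partners would give a separated pair of charges. It argued that only the molecules themselves could stabilise that charge. The forecaster concluded that the step should be costly by its nature. It expected a polarised transition state with the carbon-chlorine bond clearly stretched. The forecaster thought that the amide carbonyl next to C7 should help by withdrawing electron density and by overlapping with the breaking bond. It reasoned that the amide hydrogen on nitrogen could reach the departing chloride and steady it. The quinolone framework and its acid hydrogen might add some electrostatic help, though the forecaster judged them probably too distant. The forecaster thought that the two methyl groups on N3 and the substituted four-membered ring would work against the attack. It pictured the forming N3-C7 bond as fairly advanced but incomplete.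

The source of the energies and structures is OrbMol v2, a neural network potential. Gas-phase free energy (298 K, 1 atm, low modes treated after Grimme) is meant, counted from the complex of the two partners, save where noted. The displacement in the calculation shows a barrier that comes to 32.1 kcal/mol. The blind guess of 26.0 kcal/mol for the barrier ended up 6.1 kcal/mol too low. The barrier rests on a single starting conformer.

Around C7 the geometry shows N3-C7-Cl6 at 169° at the saddle point. The charges and the Wiberg bond orders were computed with GFN2-xTB. The two changing bonds come out with N3-C7 with a bond order of 0.39 in the transition state and C7-Cl6 with a bond order of 0.47. Between the partners, the substrate has given up charge at the saddle point, and the chloroacetamide has taken up charge at the saddle point.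

For the carbon-chlorine bond, the optimised structures have C7-Cl6 of length 1.79 Å at the path's reactant end and a C7-Cl6 distance of 2.36 Å at the saddle. The forecast of 2.35 Å for C7-Cl6 turned out 0.01 Å too short. The nitrogen-carbon bond shows N3-C7 of length 1.51 Å at the end of the path and an N3-C7 distance of 1.99 Å in the transition structure. The forecast of 2.00 Å for N3-C7 proved 0.01 Å too long. The potential aims to copy ωB97M-V in def2-TZVPD.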